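`CC(=O)[CH:3]=[N+:8]=[N-:7].C[C:5](C=O)=[CH2:2]`

Five atoms carry all the change at the saddle point: C3, N8, N7, C5 and C2 form the ring of reacting atoms there. What has to be known about them? Begin with the drawn molecules. In `CC(=O)[CH:3]=[N+:8]=[N-:7]` the carbon C3 bears an acetyl group and is joined to N8, which is joined to the terminal N7. In `C[C:5](C=O)=[CH2:2]` the methylene end C2 is joined to C5, which bears a methyl group and a formyl group. The product is `CC(=O)[C@H:3]1[N:8]=[N:7][C@@:5](C)(C=O)[CH2:2]1`. Two bonds form: C3-C2 forms, and N7-C5 forms. C3-N8 drops to a single bond, and C2-C5 drops to a single bond as well.

That settles the connectivity. How high is the saddle point above the two molecules, and how does that number depend on the level that is asked? A convention is needed before any energy is named: unless something else is named, an energy here is an electronic energy at B3LYP-D3(BJ)/def2-SVP in the gas phase, and a barrier is counted from the separated molecules. The saddle point and the minima on both sides were optimised at B3LYP-D3(BJ)/def2-SVP, and every other level is a single point on those geometries.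

For the geometry's own level the calculation finds a barrier of 9.8 kcal/mol in electronic energy above the separated molecules at B3LYP-D3(BJ)/def2-SVP in the gas phase. What lies on the product side? There stands a reaction energy of -21.9 kcal/mol in electronic energy between the separate, relaxed molecules of the two sides at B3LYP-D3(BJ)/def2-SVP in the gas phase.

What comes of keeping this functional and its correction and asking the other basis set? The answer is a barrier of 8.8 kcal/mol in electronic energy above the separated molecules at B3LYP-D3(BJ)/6-31G(d)//B3LYP-D3(BJ)/def2-SVP in the gas phase. Against the geometry's own level, going from B3LYP-D3(BJ)/def2-SVP to B3LYP-D3(BJ)/6-31G(d)//B3LYP-D3(BJ)/def2-SVP, in electronic energy in the gas phase, moves the barrier, counted from the separated molecules, by 1.0 kcal/mol, which counts as about the same.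

What does the level of this family without the correction term say? It yields a barrier of 17.2 kcal/mol in electronic energy above the separated molecules at B3LYP/6-31G(d)//B3LYP-D3(BJ)/def2-SVP in the gas phase. Here going from B3LYP-D3(BJ)/def2-SVP to B3LYP/6-31G(d)//B3LYP-D3(BJ)/def2-SVP, in electronic energy in the gas phase, raises the barrier, counted from the separated molecules, by 7.3 kcal/mol. Its product side comes as a reaction energy of -17.5 kcal/mol in electronic energy between the separate, relaxed molecules of the two sides at B3LYP/6-31G(d)//B3LYP-D3(BJ)/def2-SVP in the gas phase.

Next by name, what does a different functional give? On the same geometries it gives a barrier of 11.9 kcal/mol in electronic energy above the separated molecules at M06-2X/6-31G(d)//B3LYP-D3(BJ)/def2-SVP in the gas phase. In this case going from B3LYP-D3(BJ)/def2-SVP to M06-2X/6-31G(d)//B3LYP-D3(BJ)/def2-SVP, in electronic energy in the gas phase, raises the barrier, counted from the separated molecules, by 2.1 kcal/mol.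

Two levels remain. One of them returns a barrier of 8.8 kcal/mol in electronic energy above the separated molecules at PBE0-D3(BJ)/def2-SVP//B3LYP-D3(BJ)/def2-SVP in the gas phase. The other returns a barrier of 16.6 kcal/mol in electronic energy above the separated molecules at ωB97X-D/def2-TZVP//B3LYP-D3(BJ)/def2-SVP in the gas phase. For that level, going from B3LYP-D3(BJ)/def2-SVP to ωB97X-D/def2-TZVP//B3LYP-D3(BJ)/def2-SVP, in electronic energy in the gas phase, raises the barrier, counted from the separated molecules, by 6.8 kcal/mol.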